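Question: for the rearrangement `C/[CH:6]=[CH:2]/[CH2:3][O:1]/[CH:9]=[CH:7]\N1CCCC1>>C[C@H:6]([CH:2]=[CH2:3])[C@@H:7](N1CCCC1)[CH:9]=[O:1]`, follow the path from reactant to product and say where the transition state lies, what its barrier is, and in which order the two main bonds change.

Start at the reactant end, with every bond as drawn in `C/[CH:6]=[CH:2]/[CH2:3][O:1]/[CH:9]=[CH:7]\N1CCCC1`. O1 is the ether oxygen. On one side it carries the methylene carbon C3, which is joined to C2, and C2 is double-bonded to C6, the carbon that bears the methyl group. On the other side O1 is bonded to C9, and C9 is double-bonded to C7, the carbon that bears the pyrrolidine nitrogen. The chain C6, C2, C3, O1, C9, C7 therefore holds six atoms, and its two ends, C6 and C7, are not bonded to each other.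

Now read the product, `C[C@H:6]([CH:2]=[CH2:3])[C@@H:7](N1CCCC1)[CH:9]=[O:1]`. C7-C6 forms, and O1-C3 breaks. The remaining four bonds of the chain change their order: C9-O1 rises to a double bond and gives the aldehyde, C3-C2 rises to a double bond and gives the vinyl group, C7-C9 drops to a single bond, and C2-C6 drops to a single bond. C6 and C7 both become stereocentres. In the calculation the reacting atoms form a ring of six atoms at the transition state, and its shape is a chair.

Three things are open. Where on the path does the transition state lie? How high is it? Do C7-C6 and O1-C3 change at one pace, or one after the other?

Two conventions are needed to answer. For the bonds, by bond order is meant the Wiberg bond order in the IAO basis. For the heights, energies are given in electronic energy at B3LYP-D3(BJ)/def2-SVP in the gas phase, unless something else is named, and a barrier is counted from the minimum at the reactant end of the path.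

Go to the top of the path and look at the two ends of the chain and at the ether bond: at 35% of the stretch of the path in which the bonds change the electronic energy at B3LYP-D3(BJ)/def2-SVP in the gas phase is 20.0 kcal/mol above the minimum at the reactant end of the path, with C7-C6 at 2.62 Å (bond order 0.18), O1-C3 at 2.10 Å (0.32). That point is the saddle point, and the transition state lies at 35% of the stretch of the path in which the bonds change. The height of the climb comes out as a 20.0 kcal/mol barrier in electronic energy above the minimum at the reactant end of the path at B3LYP-D3(BJ)/def2-SVP in the gas phase. On the same geometry, a second functional yields a 28.8 kcal/mol barrier in electronic energy above the minimum at the reactant end of the path at ωB97M-V/def2-TZVP//B3LYP-D3(BJ)/def2-SVP in the gas phase.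

The question of sequence can be taken up here, with both bonds in view. At the top, O1-C3 is further along than C7-C6 at the transition state. Over the whole course, along the path C7-C6 lags behind O1-C3.

What remains is the product side. The things to look at there are the distance between C6 and C7, which are joined by a single bond in the drawn product, and the separation of O1 from C3, which are no longer partners there. Near the end of the stretch, at 99% of the stretch of the path in which the bonds change the electronic energy at B3LYP-D3(BJ)/def2-SVP in the gas phase is 0.3 kcal/mol below the minimum at the reactant end of the path, with C7-C6 at 1.65 Å (bond order 0.86), O1-C3 at 2.78 Å (0.01).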